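In `C[CH2:3][CH2:8][O:2]C(=O)NO>>[H]/[C-:8]=[O+:2]/C(=O)NO.C[CH3:3]`, the reacting carbon C8 is the oxygen-bearing end of a propyl group: it carries O2, C3 and two hydrogens, one of them H8. C3, next to it, is a methylene that holds the terminal methyl group. O2 links C8 to a carbonyl carbon, and that carbon bears a nitrogen with a hydroxyl group on it. In this step a carbon-hydrogen bond forms, a carbon-carbon bond breaks, a carbon-hydrogen bond breaks and a carbon-oxygen single bond becomes a double bond; the steps of its class, steps that start from one molecule, taken from two public data sets and computed anew, all share this pattern of bonds between the same elements. The class takes in which changing bonds share an atom and leaves out all else in a structure; in size the members go up to 10 non-hydrogen atoms. The reactant `C[CH2:3][CH2:8][O:2]C(=O)NO` is one open-chain molecule, and it comes apart into two. C8-C3 breaks, and the propyl chain is cut there. C8-H8 breaks in the same step, and C3-H8 forms. At the saddle point C3, C8 and H8 form a three-membered ring, with O2 outside that ring. C8-O2 rises to a double bond. One product is ethane, `C[CH3:3]`, in which C3 has the former H8 in the place of C8. The other product, `[H]/[C-:8]=[O+:2]/C(=O)NO`, has a single hydrogen on C8, which bears a formal negative charge, and O2, double-bonded to C8, bears a formal positive charge. Measured from the minimum at the reactant end of the path, the two barriers share one level, B3LYP-D3(BJ)/def2-SVP in the gas phase, which also gave geometries and harmonic frequencies; in this class one molecule passes through the saddle point. No vibration is ever at rest; what all of them keep at absolute zero is the zero-point energy, and its change enters the barrier. This step has an electronic barrier of 82.3 kcal/mol; with zero-point energy it stands at 77.4 kcal/mol: a correction of -4.9 kcal/mol. The class is counted over 199 steps: their median correction is -4.3 kcal/mol, and four in five of them fall between -5.3 kcal/mol and -3.2 kcal/mol; the step told here lies inside that range. For a further step of the class: its electronic barrier less 4.3 kcal/mol, margin 1.1 kcal/mol: enough in at least four of five counted steps. The rule's answer for this step is 78.0 kcal/mol, the calculated barrier 77.4 kcal/mol; they part by 0.6 kcal/mol: inside the margin.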